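We begin with what stays the same: every bond survives the step, every ring stays whole, and the start and the end share one drawing. On the board we put compound P, `c12c(ncnc1n(cn2)[C@@H]1O[C@@H]([C@H]([C@H]1O)O)CO)[CH2:3][N:5]([CH2:1]c1ccccc1)[C:4](C)=[O:2]`, and beside it compound Q, `s1c([CH2:10][N:9]([C:6](=[O:7])[c:12]2cc3cc(OC)ccc3o2)[CH2:11][CH3:8])ccc1`. In each the step is a rotation around the carbon-nitrogen bond in a tertiary amide. At the moving part the two drawings look alike: a carbonyl carbon holds its oxygen and a nitrogen, and that nitrogen carries two methylene carbons. Behind both energies and geometries stands OrbMol v2, which is a neural network potential. Now we look for what differs there. The third neighbour of C4 is a methyl group, whereas C6 holds C12, a carbon of the furan ring in a benzofuran, and C12 also sits bonded to the ring oxygen. The arms on the nitrogen differ too. In compound P, C1 leads to a phenyl ring and C3 leads to a fused ring system with four ring nitrogens, which in turn carries a sugar with three hydroxyl groups. In compound Q, C10 leads to a thiophene ring, and C11 joins C8 in an ethyl group.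

We take the phenyl-bearing amide first and follow its two arms across the oxygen. C1 and C3 of compound P trade places: C1 is on the side of O2 in the form it leaves, C3 in the form it reaches. What happens to the axis on the way up? In the form it leaves C4-N5 of compound P is 1.37 Å, at the saddle point 1.45 Å, in the form it reaches 1.37 Å. Do the arms stay still while the axis turns? A turn about N5-C1 of compound P comes with the motion, and N5-C3 of compound P turns as well on the way. Energies are gas-phase electronic energy, counted from the starting form. On this scale we climb to a saddle point 18.1 kcal/mol above the start for compound P. One starting conformer of each molecule was followed. The second minimum of compound P sits 2.2 kcal/mol above the first. The potential was built to copy ωB97M-V/def2-TZVPD.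

Now we move to the benzofuran amide and track the same swap of arms. In the form it leaves C10 of compound Q stands on the side of O7, and in the form it reaches C11 does. In the form it leaves the dihedral angle O7-C6-N9-C11 of compound Q is about 155°, at the saddle point 69°, in the form it reaches about 0°, and the torsion O7-C6-N9-C10 of compound Q moves from about 0° through -61° in the transition state to about -170°. At the saddle point both groups on N9 of compound Q lean toward O7, one on each face of the carbonyl plane. We check the bonds around the carbonyl carbon next. C6-N9 of compound Q is 1.36 Å in the form it leaves, 1.44 Å in the transition state and 1.36 Å in the form it reaches. C6-O7 of compound Q goes from 1.22 Å in the form it leaves to 1.21 Å at the saddle and to 1.22 Å in the form it reaches. At the transition state C6-C12 of compound Q comes to 1.47 Å; it is 1.49 Å in the form it leaves and 1.50 Å in the form it reaches. What does the nitrogen itself do? At the transition state the angle sum at N9 of compound Q comes to about 340°; it is 356° in the form it leaves and 359° in the form it reaches. We then watch the ethyl arm and the ring on the carbonyl. The group joined through C11-N9 of compound Q turns as well, and a turn about C6-C12 of compound Q comes with the motion. The dihedral angle C8-C11-N9-C10 of compound Q reads -171° in the transition structure, against about 100° in the form it leaves and about -105° in the form it reaches. On the energy side we write down a barrier of 12.8 kcal/mol for compound Q, with 11.5 kcal/mol for the reverse step of compound Q. The end of compound Q lies 1.3 kcal/mol above the start.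

We set the two climbs side by side. Compound Q passes over a barrier 5.3 kcal/mol lower than that of compound P. Two notes stay on the board beside that gap, and the first concerns the sugar, the fused rings, the thiophene and the methoxy group. These molecules differ in more than the groups next to the axis. The second note concerns the route each molecule takes. Each molecule has one computed saddle point here, and more may exist.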